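Let us put the step on the board: `c1cc([N+:3]([CH-:1][CH:6]=[CH2:5])=[CH2:7])co1>>c1cc([N:3]2[CH:1]=[CH:6][CH2:5][CH2:7]2)co1`. N3 carries the furan ring, joined through one of its carbons, and it bears a formal positive charge. Its other two neighbours are C7, a methylene end tied to N3 by a double bond, and C1, a carbon with one hydrogen and a formal negative charge. C1 in turn holds the vinyl group, made of C6 and C5, with C5 as a methylene end. So the two carbons that have to meet, C7 and C5, each carry two hydrogens and no other group, and the furan ring stands on N3, the atom next to C7.

The step drawn here, read from left to right, is a 1,5-electrocyclisation of a C-vinyl azomethine ylide.

Reading across the arrow, we see one new bond, C7-C5. The product holds a five-membered ring with the furan ring on its nitrogen, and the formal charges are gone. In the drawing, N3-C7 drops to a single bond, C6-C5 drops to a single bond, and C1-C6 rises to a double bond.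

That leaves us with open questions. How close have C7 and C5 come at the saddle point? How much of the new bond exists there, and where do the other bonds of the chain stand? Does the path pause at an intermediate? How high is the climb, and where does the step end?

Bond orders are Wiberg bond orders in the IAO basis and charges are IAO charges, at B3LYP-D3(BJ)/def2-SVP. The saddle point shows a C7-C5 distance of 2.49 Å at the transition state, against a C7-C5 distance of 1.55 Å at the product end of the path. The new bond has a bond order of 0.44 for C7-C5 at the transition state, and C7-C5 has made 31% of its change in bond order. Along the rest of the chain we read a bond order of 1.50 for C1-C6, a bond order of 1.25 for N3-C7 and a bond order of 1.46 for C6-C5. Where does that place the saddle point between the two ends? The transition state is early.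

What charges do the two meeting carbons hold on the way in? We find a charge of -0.33 e on C7 at the reactant end of the path and a charge of -0.28 e on C7 at the transition state. The other end shows a charge of -0.36 e on C5 at the reactant end of the path and a charge of -0.33 e on C5 at the transition state.

Is there an intermediate on the way? The path has a single stage.

Now for the climb. Energies are given in electronic energy at M06-2X/def2-TZVP//B3LYP-D3(BJ)/def2-SVP in the gas phase, unless something else is named, and a barrier is counted from the minimum at the reactant end of the path. The barrier in electronic energy above the minimum at the reactant end of the path in the gas phase, always with the saddle point and the minima on both sides as optimised at B3LYP-D3(BJ)/def2-SVP, comes to 8.5 kcal/mol at B3LYP-D3(BJ)/def2-SVP, 7.3 kcal/mol at M06-2X/6-31G(d), 7.7 kcal/mol at ωB97M-V/def2-TZVP, 8.1 kcal/mol at ωB97X-D/def2-SVP and 8.9 kcal/mol at M06-2X/def2-TZVP.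

And with a continuum medium around the molecule? Going from the gas phase to the SMD (solvation model based on density) continuum model of acetonitrile at B3LYP-D3(BJ)/def2-SVP, in electronic energy, moves the barrier, counted from the reactant at its lowest located minimum, by 0.8 kcal/mol, which counts as about the same.

Where does the step end? The path closes with a reaction energy of -45.2 kcal/mol in electronic energy between the minima at the two ends of the path at M06-2X/def2-TZVP//B3LYP-D3(BJ)/def2-SVP in the gas phase.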